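The bonds to make and break in `COc1cccc(/[CH:2]=[CH:7]\[O:1][CH2:3][CH:4]=[CH2:9])c1>>COc1cccc([C@@H:2]([CH2:9][CH:4]=[CH2:3])[CH:7]=[O:1])c1` are C2-C9, which forms, and O1-C3, which breaks. The drawing changes around them as well: C7-O1 rises to a double bond and C2-C7 drops to a single bond, which leaves an aldehyde at C7; C3-C4 rises to a double bond and C4-C9 drops to a single bond, which leaves a terminal alkene between C3 and C4. C2 keeps the aryl ring with its methoxy group and takes on the allyl chain through C9. As drawn, from left to right, this step is a Claisen-type [3,3]-sigmatropic rearrangement of an allyl vinyl or allyl aryl ether, sulfide or amine.

The saddle point and the minima on both sides were optimised at B3LYP-D3(BJ)/def2-SVP in the gas phase, and at the saddle point the reacting atoms form a ring of six atoms, a boat. Every other level here is a single-point energy on those same geometries. As someone who plans reactions, I have three things to ask. How high is the barrier? How much does that number change when the level changes? And what becomes of the reaction energy? Energies are given in electronic energy at B3LYP-D3(BJ)/def2-SVP in the gas phase and a barrier is counted from the reactant at its lowest located minimum, unless something else is named.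

Take the changes of level one at a time. With the same functional on another basis set, set against B3LYP-D3(BJ)/def2-SVP, B3LYP-D3(BJ)/6-31G(d)//B3LYP-D3(BJ)/def2-SVP lowers the barrier, counted from the reactant at its lowest located minimum, by 1.8 kcal/mol; both barriers are in electronic energy in the gas phase. With a second functional and a basis set of its own, set against B3LYP-D3(BJ)/def2-SVP, M06-2X/6-311+G(d,p)//B3LYP-D3(BJ)/def2-SVP raises the barrier, counted from the reactant at its lowest located minimum, by 6.9 kcal/mol; both barriers are in electronic energy in the gas phase. A third functional has its own basis set too, and set against B3LYP-D3(BJ)/def2-SVP, PBE0-D3(BJ)/def2-TZVP//B3LYP-D3(BJ)/def2-SVP raises the barrier, counted from the reactant at its lowest located minimum, by 2.5 kcal/mol; both barriers are in electronic energy in the gas phase. Two levels remain, and they share one functional on two basis sets. For the one on the basis set of the geometry's own level, set against B3LYP-D3(BJ)/def2-SVP, ωB97X-D/def2-SVP//B3LYP-D3(BJ)/def2-SVP raises the barrier, counted from the reactant at its lowest located minimum, by 7.8 kcal/mol; both barriers are in electronic energy in the gas phase. For the other, set against B3LYP-D3(BJ)/def2-SVP, ωB97X-D/def2-TZVP//B3LYP-D3(BJ)/def2-SVP raises the barrier, counted from the reactant at its lowest located minimum, by 6.3 kcal/mol; both barriers are in electronic energy in the gas phase.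

Now the barriers themselves, in the same order. The geometry's own level gives the step a barrier of 29.9 kcal/mol at B3LYP-D3(BJ)/def2-SVP in the gas phase, in electronic energy, above the reactant at its lowest located minimum. Its functional on the other basis set comes out with a barrier of 28.1 kcal/mol at B3LYP-D3(BJ)/6-31G(d)//B3LYP-D3(BJ)/def2-SVP in the gas phase, in electronic energy, above the reactant at its lowest located minimum. The second functional has a barrier of 36.8 kcal/mol at M06-2X/6-311+G(d,p)//B3LYP-D3(BJ)/def2-SVP in the gas phase, in electronic energy, above the reactant at its lowest located minimum. The third carries a barrier of 32.4 kcal/mol at PBE0-D3(BJ)/def2-TZVP//B3LYP-D3(BJ)/def2-SVP in the gas phase, in electronic energy, above the reactant at its lowest located minimum. The remaining pair opens with a barrier of 37.7 kcal/mol at ωB97X-D/def2-SVP//B3LYP-D3(BJ)/def2-SVP in the gas phase, in electronic energy, above the reactant at its lowest located minimum. Its other member stands at a barrier of 36.2 kcal/mol at ωB97X-D/def2-TZVP//B3LYP-D3(BJ)/def2-SVP in the gas phase, in electronic energy, above the reactant at its lowest located minimum.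

The reaction energies come in that order too. The geometry's own level gives a -10.4 kcal/mol reaction energy at B3LYP-D3(BJ)/def2-SVP in the gas phase, in electronic energy, between the reactant and the product, each at its lowest located minimum. Its functional on the other basis set comes with a -11.7 kcal/mol reaction energy at B3LYP-D3(BJ)/6-31G(d)//B3LYP-D3(BJ)/def2-SVP in the gas phase, in electronic energy, between the reactant and the product, each at its lowest located minimum. Next in line stands a -12.9 kcal/mol reaction energy at M06-2X/6-311+G(d,p)//B3LYP-D3(BJ)/def2-SVP in the gas phase, in electronic energy, between the reactant and the product, each at its lowest located minimum. After it comes a -12.6 kcal/mol reaction energy at PBE0-D3(BJ)/def2-TZVP//B3LYP-D3(BJ)/def2-SVP in the gas phase, in electronic energy, between the reactant and the product, each at its lowest located minimum. The remaining pair opens with a -13.4 kcal/mol reaction energy at ωB97X-D/def2-SVP//B3LYP-D3(BJ)/def2-SVP in the gas phase, in electronic energy, between the reactant and the product, each at its lowest located minimum. It closes with a -14.4 kcal/mol reaction energy at ωB97X-D/def2-TZVP//B3LYP-D3(BJ)/def2-SVP in the gas phase, in electronic energy, between the reactant and the product, each at its lowest located minimum.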